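`O=[N+]([O-])c1ccc(/[C:9]([CH:2]=[CH2:1])=[CH:5]/[CH:7]=[C:8]=O)cc1`

The structures as drawn set out which groups stand at the reacting atoms, C8 and C1: `O=[N+]([O-])c1ccc(/[C:9]([CH:2]=[CH2:1])=[CH:5]/[CH:7]=[C:8]=O)cc1>>O=[N+]([O-])c1ccc([C:9]2=[CH:2][CH2:1][C:8](=O)[CH:7]=[CH:5]2)cc1`. As drawn, from left to right, this step is a six-electron ring closure of a dienylketene to a cyclohexa-2,4-dienone. The reactant is an open chain of carbon atoms with a ketene group at one end and a vinyl group at the other. At the ketene end, C8 is the central carbon, doubly bonded both to oxygen and to C7, and it carries no hydrogen. At the vinyl end, C1 is a methylene carbon, doubly bonded to C2. Next to C1, C2 bears one hydrogen and is singly bonded to C9. Next to C8, C7 bears one hydrogen and is singly bonded to C5, which also bears one hydrogen. C9 bears no hydrogen: it holds a phenyl ring with a nitro group in the para position, and it is doubly bonded to C5. The product is a cyclic ketone. Its carbocycle has six members. In it, C8 is a carbonyl carbon with C7 and C1 as its neighbours, and C1 is a ring methylene carbon between C8 and C2. One bond is new on the product side, C8-C1, and no connection between two atoms is gone. In the drawing, C8-C7 drops to a single bond, C5-C9 drops to a single bond, and C2-C1 drops to a single bond. C7-C5 rises to a double bond, and C9-C2 rises to a double bond. A reaction energy is the difference between the minima at the two ends of the path; the energies are electronic, in the gas phase; one set of geometries, optimised at B3LYP-D3(BJ)/def2-SVP, serves both levels. This step's reaction energy is -26.0 kcal/mol at M06-2X/def2-TZVP and -28.2 kcal/mol at ωB97M-V/def2-TZVP: the reaction energy shifts by -2.2 kcal/mol. Over 67 counted steps of this class, shifts run from -2.4 kcal/mol to -1.8 kcal/mol in eight cases of ten, with a median of -2.0 kcal/mol; this step is among those counted and lies inside that span. On a further step of the class, the reaction energy at ωB97M-V/def2-TZVP is estimated as the one at M06-2X/def2-TZVP less 2.0 kcal/mol, allowing 0.4 kcal/mol, that span's farthest reach from its median; that margin is on the change of level alone. This step by the rule: -26.0 kcal/mol less 2.0 kcal/mol comes to -28.0 kcal/mol; the calculation at ωB97M-V/def2-TZVP has -28.2 kcal/mol, a gap of 0.2 kcal/mol, inside the margin.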